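Two bonds have to be made in `N#CC[C:9](CC#N)=[S+:3][O-:6].C[C:1]#[C:7]c1ncco1>>C[C:1]1=[C:7](c2ncco2)[O:6][S:3][C:9]1(CC#N)CC#N`: C9-C1 and O6-C7. The step drawn here, read from left to right, is a 1,3-dipolar cycloaddition of a sulfine (a thiocarbonyl oxide) to an alkyne. The sulfine, `N#CC[C:9](CC#N)=[S+:3][O-:6]`, has a sulfur atom, S3, with a formal positive charge; S3 is double-bonded to C9 and singly bonded to O6, which carries the formal negative charge. C9 bears two identical cyanomethyl groups, each a methylene linked to a cyano group. The alkyne, `C[C:1]#[C:7]c1ncco1`, is internal and unsymmetrical: the triple bond C1-C7 has a methyl group on C1 and, on C7, an oxazole ring attached through the ring carbon lying between the ring nitrogen and the ring oxygen. The drawing pairs the ends of the two molecules in one definite way: the sulfine carbon C9 bonds to the methyl-bearing C1, and the oxygen O6 bonds to the oxazole-bearing C7. The drawing shows no bond cut outright, and C9-S3 drops to a single bond. The product, `C[C:1]1=[C:7](c2ncco2)[O:6][S:3][C:9]1(CC#N)CC#N`, holds a new five-membered ring with no formal charges. In it, C9 is a saturated carbon bonded to S3, C1 and the two cyanomethyl groups, S3 links C9 to O6, and C7 bears O6 and the oxazole ring, with C1-C7 now a double bond. On geometries from B3LYP-D3(BJ)/def2-SVP throughout: electronic energies in the gas phase, with barriers from the complex of the two partners. From B3LYP/def2-SVP to B3LYP-D3(BJ)/def2-SVP this step's barrier goes from 26.6 kcal/mol to 26.2 kcal/mol: by -0.4 kcal/mol. In its class, 50 steps computed alike, the same change comes to -2.9 kcal/mol in the median and to between -4.0 kcal/mol and -1.4 kcal/mol in eight of ten: this step lies over the upper end of that span. Take the barrier at B3LYP/def2-SVP of a next step computed alike and add the median of its class; the barrier at B3LYP-D3(BJ)/def2-SVP should lie within 1.5 kcal/mol of that: eight of ten or more of the counted steps lay inside. This step itself: 26.6 kcal/mol at B3LYP/def2-SVP against 26.2 kcal/mol at B3LYP-D3(BJ)/def2-SVP, 0.4 kcal/mol apart; with the median added 23.7 kcal/mol, 2.5 kcal/mol apart: outside the allowance; on this step the median added makes the miss larger, not smaller. This step is itself among the 50 steps counted.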